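`C[c:2]1[cH:6][n:8]o[c:3]1N`

Which bonds have to be made and broken among C2, C3, C6 and N8 in `C[c:2]1[cH:6][n:8]o[c:3]1N>>C[C:2]1=[CH:6][N:8]2O[C:3]21N`? In this step a carbon-nitrogen bond forms, an aromatic carbon-carbon bond becomes a double bond, an aromatic carbon-carbon bond becomes a single bond, an aromatic carbon-nitrogen bond becomes a single bond, an aromatic carbon-oxygen bond becomes a single bond and an aromatic nitrogen-oxygen bond becomes a single bond; the steps of its class, steps that start from one molecule, taken from two public data sets and computed anew, all share this pattern of bonds between the same elements. Membership goes by the changing bonds and by which of them share an atom, not by what else the molecule bears; the largest member has 10 non-hydrogen atoms.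

What is the reactant? It is an isoxazole, a five-membered aromatic ring that runs from C2 through C6 and N8 to the unlabelled ring oxygen, then through C3 back to C2. C2 bears a methyl group and C6 bears one hydrogen. C3 bears an amino group and is bonded to the ring oxygen. N8 bears no hydrogen and stands between C6 and that same oxygen.

Which bond is new, and which others change? C3-N8 forms, between two atoms that are both bonded to the ring oxygen. It is the one new bond between the labelled atoms. C3-C2 drops to a single bond. C2-C6 rises to a double bond. C6-N8 drops to a single bond.

What does the product look like? It is a bicycle in which C3-N8 is shared by two new rings: a three-membered ring closed by the oxygen and a four-membered ring closed by C2 and C6. C3 now bears four non-hydrogen neighbours, among them the amino nitrogen, and N8 bears three.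

Electronic energies in the gas phase, barriers from the minimum at the reactant end of the path; both levels on geometries from B3LYP-D3(BJ)/def2-SVP. This step's barrier reads 80.9 kcal/mol at B3LYP-D3(BJ)/def2-SVP and 77.8 kcal/mol at ωB97M-V/def2-TZVP, a move by -3.1 kcal/mol. The 33 steps of its class computed alike show -3.3 kcal/mol in the median for that change, eight of ten between -4.0 kcal/mol and -2.8 kcal/mol: this step lies inside that span. The rule to carry over to a next step of this class computed alike: barrier at B3LYP-D3(BJ)/def2-SVP plus the class's median gives the barrier at ωB97M-V/def2-TZVP, within 0.7 kcal/mol for eight of ten or more of the steps counted. Taken as it is, this step's barrier at B3LYP-D3(BJ)/def2-SVP misses the one at ωB97M-V/def2-TZVP by 3.1 kcal/mol; once the median is added the distance is 0.2 kcal/mol (the sum: 77.6 kcal/mol): within the allowance. This step is itself among the 33 steps counted.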